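`O=[S@@:1]1[CH2:2][CH:8]=[CH:7][CH2:9][O:3]1`

What does a tert-butyl group on C8 change when this six-membered ring loses sulfur dioxide?

Start with what the two reactions share. Each begins from a ring of six atoms, S1, C2, C8, C7, C9 and O3 in that order, with a double bond between C8 and C7 and a second oxygen on S1. Two bonds break, C2-S1 and C9-O3, and sulfur dioxide, `O=[S:1]=[O:3]`, leaves. On the carbon side, C2-C8 and C7-C9 rise to double bonds and C8-C7 drops to a single bond, which gives a diene. O3-S1 rises to a double bond. In both reactions the reacting atoms of the transition state form a ring of six atoms, and the shape is endo.

The one change is the group on C8. The hydrogen member starts from `O=[S@@:1]1[CH2:2][CH:8]=[CH:7][CH2:9][O:3]1` and ends in the diene `[CH2:2]=[CH:8][CH:7]=[CH2:9]`; the tert-butyl member starts from `CC(C)(C)[C:8]1=[CH:7][CH2:9][O:3][S@:1](=O)[CH2:2]1` and ends in the diene `[CH2:9]=[CH:7][C:8](=[CH2:2])C(C)(C)C`. C8 keeps both of its ring bonds, and each of them changes order. It is bonded to C2, the carbon that loses S1. C9, the carbon that loses O3, stands two bonds away, through C7.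

That leaves three open questions. Does the group alter the barrier, and in which direction? Which of the two breaking bonds responds at the transition state, and how? Do the charges on the reacting atoms move with it?

Energies need a convention: unless something else is named, an energy here is an electronic energy at ωB97M-V/def2-TZVP on geometries from B3LYP-D3(BJ)/def2-SVP in the gas phase, and a barrier is counted from the reactant at its lowest located minimum. The calculation finds that going from the hydrogen member to the tert-butyl member lowers the barrier in electronic energy above the reactant at its lowest located minimum at ωB97M-V/def2-TZVP//B3LYP-D3(BJ)/def2-SVP in the gas phase by 1.4 kcal/mol, from 26.0 kcal/mol to 24.6 kcal/mol.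

Now the transition states, and a word on what is measured there: bond orders are Wiberg bond orders in the IAO basis and charges are IAO charges, at B3LYP-D3(BJ)/def2-SVP. The group sits on the neighbour of C2, and the bond to ask about here is C2-S1. In the optimised structures, C2-S1 at the transition state of the hydrogen member, 2.30 Å, is longer than that bond at the transition state of the tert-butyl member, 2.22 Å. Then comes C9-O3, on the other side of C7. For this bond, C9-O3 at the transition state of the tert-butyl member, 1.99 Å, is longer than that bond at the transition state of the hydrogen member, 1.95 Å.

What of the atoms that carry these bonds, C2, C9, O3 and S1? The two members are about the same in the charge on C2, the charge on C9, the charge on O3 and the charge on S1, all at the transition state. And where does each transition state stand on the path between reactant and products? The transition state is central in both members.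

At the end of the step stand the diene and sulfur dioxide, and here the reaction energy in electronic energy between the separate, relaxed molecules of the two sides at ωB97M-V/def2-TZVP//B3LYP-D3(BJ)/def2-SVP in the gas phase for the tert-butyl member, 12.4 kcal/mol, is higher than that for the hydrogen member, 8.8 kcal/mol.

Does the barrier go along with the C2-S1 distance at the transition state in this pair?

In this pair the lower barrier in electronic energy above the reactant at its lowest located minimum at ωB97M-V/def2-TZVP//B3LYP-D3(BJ)/def2-SVP in the gas phase goes with the shorter C2-S1 distance at the transition state.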